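Look at the reaction as drawn: `N[CH:8]([OH:1])[CH:3](N)O>>N[CH2:3]O.N[CH:8]=[O:1]`. What sits on the reacting atoms? C3 and C8 are bonded to each other, and each of these two carbons carries an amino group, a hydroxyl group and one hydrogen. On C8 the hydroxyl group is the labelled one, O1 with its hydrogen H1. This step is classed by the bonds that change in it: a carbon-hydrogen bond forms, a carbon-carbon bond breaks, a hydrogen-oxygen bond breaks and a carbon-oxygen single bond becomes a double bond; the other members are steps that start from one molecule, taken from two public data sets and computed anew, that share this pattern. Membership goes by the changing bonds and by which of them share an atom, not by what else the molecule bears; the largest member has 10 non-hydrogen atoms.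

Now walk through the step with me. What do you start from? One molecule, a chain of two carbons, and C3-C8 is its only carbon-carbon bond. Which end does what? The hydrogen counts on the labelled atoms tell you: H1 sits on O1 at the C8 end of the reactant, and on C3 in the product. So O1-H1 breaks and C3-H1 forms, with the hydrogen ending up on the other carbon of the chain. C3-C8 breaks as well, so the one molecule becomes two. C8-O1 rises to a double bond. At the saddle point, C3, C8, O1 and H1 form a ring of four atoms. And what comes out? C3 now bears two hydrogens beside its amino and hydroxyl groups, as the carbon of aminomethanol, and C8 is the carbonyl carbon of formamide.

The two barriers are taken from the minimum at the reactant end of the path; one level serves throughout, B3LYP-D3(BJ)/def2-SVP in the gas phase, for geometries and harmonic frequencies too; in this class one molecule passes through the saddle point. Vibrations keep half a quantum each even at absolute zero: the zero-point energy; its change on the way to the saddle point goes into the barrier. This step's barrier is 81.5 kcal/mol in electronic energy and 75.6 kcal/mol with zero-point energy: a correction of -5.9 kcal/mol. -4.9 kcal/mol is the median correction over 191 of the class's steps, and -5.7 kcal/mol to -3.9 kcal/mol holds four in five of them; the step told here lies under that range. With only the electronic barrier of a further step in hand: take off 4.9 kcal/mol, keep 1.0 kcal/mol as margin; at least four of five counted steps lay inside. Checked on this step itself: 76.6 kcal/mol from the rule, 75.6 kcal/mol from the calculation, a distance of 1.0 kcal/mol, inside the margin; the margin is the greater distance from the median to an end of the range, so a step past the end nearer the median may still fall inside it.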